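`C=[CH:7][CH2:8][C@@:2](N)(O)[NH:9]C`

Four atoms make up the ring in which the bonds change at the saddle point: C2, C8, C7 and N9. In the reactant `C=[CH:7][CH2:8][C@@:2](N)(O)[NH:9]C` three of the ring's edges are already present or absent as drawn. C2 carries the methylamino nitrogen N9, an amino group and a hydroxyl group, and it is tied through the methylene carbon C8 to the vinyl carbon C7. N9 and C7 have no bond between them.

What has to happen to reach `[CH2:8]=[C:2](N)O` and `C=[CH:7][NH:9]C`? N9-C7 forms. C8-C7 breaks, and C2-N9 breaks as well. C2-C8 rises to a double bond. The methylamino group thus leaves C2 and ends on the vinyl carbon, while C8 stays with C2 as the methylene end of the new alkene. One molecule becomes two, and the exchange runs round the four ring atoms.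

How high is the saddle point of such an exchange above the reactant? An energy needs its convention stated, and what follows is electronic energy at B3LYP-D3(BJ)/def2-SVP in the gas phase wherever nothing else is named, with each barrier counted from the minimum at the reactant end of the path. For this step the calculation finds a barrier of 68.9 kcal/mol in electronic energy above the minimum at the reactant end of the path at B3LYP-D3(BJ)/def2-SVP in the gas phase.

Where do the two fragments lie relative to the starting molecule? The end points of the path are separated by a 4.4 kcal/mol reaction energy in electronic energy between the minima at the two ends of the path at B3LYP-D3(BJ)/def2-SVP in the gas phase.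

Which level comes next, and what do single points on the optimised structures give there? The result is a barrier of 69.1 kcal/mol in electronic energy above the minimum at the reactant end of the path at B3LYP/def2-SVP//B3LYP-D3(BJ)/def2-SVP in the gas phase. Put as a difference, at B3LYP-D3(BJ)/def2-SVP, in electronic energy, the D3(BJ) dispersion term moves the barrier, counted from the minimum at the reactant end of the path, by 0.2 kcal/mol, which counts as about the same. The reaction energy belonging to it is a 1.8 kcal/mol reaction energy in electronic energy between the minima at the two ends of the path at B3LYP/def2-SVP//B3LYP-D3(BJ)/def2-SVP in the gas phase.

What comes out of the next level in the series, again as single points on the same optimised structures? The computed result is a barrier of 74.4 kcal/mol in electronic energy above the minimum at the reactant end of the path at M06-2X/def2-TZVP//B3LYP-D3(BJ)/def2-SVP in the gas phase. Against the geometry's own level, in electronic energy in the gas phase, the change from B3LYP-D3(BJ)/def2-SVP to M06-2X/def2-TZVP//B3LYP-D3(BJ)/def2-SVP raises the barrier, counted from the minimum at the reactant end of the path, by 5.5 kcal/mol. The fragments are placed by an 8.3 kcal/mol reaction energy in electronic energy between the minima at the two ends of the path at M06-2X/def2-TZVP//B3LYP-D3(BJ)/def2-SVP in the gas phase.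

One level remains, and the same two questions are put to it. How do the two ends of the path stand? They are separated here by a 9.1 kcal/mol reaction energy in electronic energy between the minima at the two ends of the path at ωB97M-V/def2-TZVP//B3LYP-D3(BJ)/def2-SVP in the gas phase. And the saddle point of the four-atom exchange? It comes out with a barrier of 73.5 kcal/mol in electronic energy above the minimum at the reactant end of the path at ωB97M-V/def2-TZVP//B3LYP-D3(BJ)/def2-SVP in the gas phase. Set beside the level of the optimisation, in electronic energy in the gas phase, the change from B3LYP-D3(BJ)/def2-SVP to ωB97M-V/def2-TZVP//B3LYP-D3(BJ)/def2-SVP raises the barrier, counted from the minimum at the reactant end of the path, by 4.6 kcal/mol.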